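`C[CH:5]=[C:4]=O.O=[C:1]=[CH:7]Br`

A methyl group stands on C5 and a bromine on C7, and each of these two carbons also bears one hydrogen. The reaction as drawn is `C[CH:5]=[C:4]=O.O=[C:1]=[CH:7]Br>>C[C@@H:5]1[C:4](=O)[C@@H:7](Br)[C:1]1=O`. The step drawn here, read from left to right, is a [2+2] cycloaddition of two ketenes to a cyclobutane-1,3-dione. On the left are two separate molecules. Methylketene, `C[CH:5]=[C:4]=O`, has C5 doubly bonded to C4, and C4 doubly bonded to its oxygen. Bromoketene, `O=[C:1]=[CH:7]Br`, has C7 doubly bonded to C1, and C1 doubly bonded to its oxygen. On the right is one molecule, `C[C@H:5]1[C:1](=O)[C@H:7](Br)[C:4]1=O`, with a four-membered carbon ring and two ketone groups. Two bonds form between the ketenes: C5-C1 forms from the methyl-bearing carbon to the carbonyl carbon of bromoketene, and C4-C7 forms from the carbonyl carbon of methylketene to the bromine-bearing carbon. C5-C4 drops to a single bond, and C7-C1 drops to a single bond. C5 and C7 are stereocentres in the product as drawn. By reaction energy is meant the difference between the separate, relaxed molecules of the two sides; both levels are run on one set of geometries, from B3LYP-D3(BJ)/def2-SVP; all energies are electronic energies in the gas phase. The reaction energy of this step is -31.6 kcal/mol at B3LYP-D3(BJ)/def2-SVP, -25.5 kcal/mol at B3LYP-D3(BJ)/def2-TZVP: the reaction energy shifts by +6.1 kcal/mol. Among the 52 steps counted for this class, the shift has its median at +6.9 kcal/mol; +6.0 kcal/mol to +8.0 kcal/mol holds eight of ten; not among those counted, this step lies inside that span. For a further step of this class, add 6.9 kcal/mol to its reaction energy at B3LYP-D3(BJ)/def2-SVP to estimate the one at B3LYP-D3(BJ)/def2-TZVP, allowing 1.1 kcal/mol, that span's farthest reach from its median; it is the shift's spread that the margin measures: how near either level comes to the true value is another matter. On this step: -31.6 kcal/mol plus 6.9 kcal/mol gives -24.7 kcal/mol, where B3LYP-D3(BJ)/def2-TZVP gives -25.5 kcal/mol; the difference, 0.8 kcal/mol, is inside the margin. B3LYP-D3(BJ)/def2-TZVP puts this step's reaction energy too high: on the same geometries ωB97M-V/def2-TZVP gives -31.0 kcal/mol.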